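Bonds to make and break, in `[BH3-:8][O+:3]=[CH2:4]>>[BH2:8][O:3][CH3:4]`: H8-C4 forms and B8-H8 breaks, as hydrogen H8 moves from boron B8 over to carbon C4. The starting material is the Lewis adduct of borane and formaldehyde, with the boron and the carbonyl oxygen joined by B8-O3. As drawn, B8 carries three hydrogens, H8 among them, and the formal negative charge. O3 carries the formal positive charge and stands between B8 and C4, which are not bonded to each other. C4 is a plain methylene end with two hydrogens. Nothing but hydrogen sits on B8 or C4 apart from the link to O3: there are no carbon groups on the boron and none on the carbonyl carbon. With H8 on carbon, C4-O3 drops to a single bond. The product is methoxyborane, a neutral molecule in which C4 now bears three hydrogens as a methyl group and B8 bears two.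

For this reaction's class there is a card (the numbers of one class's reactions, counted together), made from 44 reactions that we computed ourselves; as drawn, each is a hydride shift from boron to carbon in the Lewis adduct of a borane and a carbonyl compound; they all start from the adduct of formaldehyde, an aldehyde whose formyl group stands on a saturated carbon, methyl glyoxylate, or a ketone, and borane or dimethylborane, and have their barrier counted from that adduct, not from the free reactants. Measured from the minimum at the reactant end of the path, every barrier here is an electronic energy at ωB97M-V/def2-TZVP//B3LYP-D3(BJ)/def2-SVP in the gas phase. The card's barriers: median 13.2 kcal/mol; eight in ten from 11.0 kcal/mol to 14.8 kcal/mol. The card checks itself: one member is left out and estimated by the median of the rest, and so each in turn; the mean miss is 1.1 kcal/mol, and for 82% of the members the estimate comes within two kcal/mol. The other members' median gives this reaction 13.2 kcal/mol. This reaction's own calculation finds a barrier of 14.2 kcal/mol. Of the card's barriers eight in ten fill a range, and this one lies inside it. By 1.0 kcal/mol the estimate is too low: a miss about as large as the card's mean error, 1.1 kcal/mol. At the saddle point, H8-C4: between 1.95 Å and 2.12 Å in eight of ten of the card's reactions, 2.06 Å by the card's estimate, 2.14 Å in the calculation; B8-H8: between 1.24 Å and 1.26 Å in eight of ten of the card's reactions, 1.24 Å by the card's estimate, 1.24 Å in the calculation.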